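Two bonds have to be made in `[CH:4]#[N+:3][S-:2].CO[C:5]1=[CH:6]CCC1=O>>CO[C@:5]12C(=O)CC[C@H:6]1[S:2][N:3]=[CH:4]2`: C4-C5 and S2-C6 form, and no bond breaks outright. What else changes? C4-N3 is drawn as a triple bond and drops to a double bond, and C5-C6 drops to a single bond.

Now take the partners in turn. What is `[CH:4]#[N+:3][S-:2]`? Read it along the chain: C4 carries one hydrogen and is triple-bonded to N3, N3 bears a formal positive charge, and N3 is joined to S2, which bears a formal negative charge. So you have three atoms in a row, C4, N3 and S2, and the two ends of that row are the atoms that take up new bonds.

And `CO[C:5]1=[CH:6]CCC1=O`? It is a ring of five carbons. C5 carries the methoxy group, stands next to the ketone carbon, and is double-bonded to C6. C6 carries one hydrogen, and two methylene groups lead from C6 round to the ketone carbon.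

Where does each end go? The carbon end, C4, joins C5, the ring carbon that bears the methoxy group. The sulfur end, S2, joins C6. Now walk round the new ring in `CO[C@@:5]12[CH:4]=[N:3][S:2][C@@H:6]1CCC2=O`: C5, C4, N3, S2, C6 and back to C5, five atoms. That ring shares the C5-C6 edge with the carbon ring, so you are looking at two fused five-membered rings. C5 now carries four groups: the methoxy group, the ketone carbon, C4 and C6. C6 carries S2, C5, a methylene carbon and a hydrogen, and both atoms are stereocentres as drawn. N3 ends up with a double bond to C4 and a single bond to S2, and the formal charges on N3 and S2 are gone. The ketone and the methoxy group come through as drawn in the reactant.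

How high is the barrier to this ring?

Each number in a solvent rests on single points at the gas-phase geometries, in electronic energy at B3LYP-D3(BJ)/def2-SVP, and is set against the gas phase; the barrier is counted from the complex of the two partners; up to 0.5 kcal/mol counts as about the same. The calculation gives a barrier of 14.3 kcal/mol in the gas phase. With the conductor-like model, acetonitrile raises the barrier by 0.2 kcal/mol; toluene raises it by 0.1 kcal/mol: both count as about the same as in the gas phase. With SMD, acetonitrile raises the barrier by 0.1 kcal/mol; toluene raises it by 0.3 kcal/mol: both count as about the same as in the gas phase. For each solvent the two continuum models, the conductor-like one and SMD, give barriers within 0.5 kcal/mol of each other. Charges are IAO charges. The labelled atoms are C4, N3 and S2 of one partner and C5 and C6 of the other as drawn: C4-C5 and S2-C6 form at them, C4-N3 drops to a double bond and C5-C6 drops to a single bond. The labelled atoms bear 0.13 e more charge, whatever its sign, at the transition state than at the reactant end of the path. Take 100 steps computed alike whose labelled atoms bear over 0.10 e more charge, signs aside, at the transition state: acetonitrile in the conductor-like model lowers the barrier in 62 of them, leaves it about the same in 21 and raises it in 17; this step is among the 21 with about the same barrier; in SMD acetonitrile leaves this step's barrier about the same.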